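What can we say about this barrier before anything is computed for this molecule? Let us put the structure on the board and read it. The reactant is `N[N:9]1[C:7](=O)[CH2:4][C:1]1=O`, a ring of four atoms as drawn: N9, C7, C4 and C1. N9 carries an amino group outside the ring, C7 and C1 are both bonded to an oxygen, and C4 is the methylene corner between them. The products are `O=[C:7]=[CH2:4]` and `N[N:9]=[C:1]=O`. So the ring comes apart into two pieces of two ring atoms apiece. C4-C1 breaks and N9-C7 breaks. The other two ring bonds stay and take up what is released: C4-C7 rises to a double bond, and N9-C1 rises to a double bond. The reacting atoms form a ring of four atoms at the transition state.

With the bond changes on the board, we can look for relatives that have been treated already. By what do such relatives count as one class?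

The class is defined by the bonds that break and change their bond order (C4-C1 and N9-C7 break, and C4-C7 and N9-C1 change their bond order), by one reactant molecule and by the RGD1 data set, computed anew at B3LYP-D3(BJ)/def2-SVP; nothing else is shared by rule. The numbers of the class are counted over the 40 reactions of this class from the RGD1 data set that we have computed anew, each with a path of our own that joins its two ends.

Before we lean on such a card, we want to know how close it comes for its own members. A word on conventions: unless something else is named, an energy here is an electronic energy at ωB97M-V/def2-TZVP on geometries from B3LYP-D3(BJ)/def2-SVP in the gas phase, and a barrier is counted from the minimum at the reactant end of the path. Tested on itself, the card shows a mean absolute error of 11.5 kcal/mol for the card's own estimate of the barrier in electronic energy (the median of the other members), each member left out in turn. That is the yardstick we keep beside whatever number it hands us.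

Now the anchor itself. The card has a median barrier of the class of 51.0 kcal/mol in electronic energy above the minimum at the reactant end of the path. Toward the bottom of the spread stands a 10th-percentile barrier of the class of 37.8 kcal/mol. For the energy between the two ends it has a median reaction energy of the class of 22.0 kcal/mol in electronic energy.

What does the card say for our own four-ring, and how does that number fare? Here the class card's estimate of 50.1 kcal/mol for the barrier in electronic energy above the minimum at the reactant end of the path at ωB97M-V/def2-TZVP//B3LYP-D3(BJ)/def2-SVP in the gas phase, made without this reaction, came out 4.8 kcal/mol too low.

Then our molecule's own path. The saddle point that joins the ring to its two fragments stands at a 54.9 kcal/mol barrier in electronic energy above the minimum at the reactant end of the path at ωB97M-V/def2-TZVP//B3LYP-D3(BJ)/def2-SVP in the gas phase. Between the ring and the separated pair we find a reaction energy of 34.8 kcal/mol in electronic energy between the minima at the two ends of the path at ωB97M-V/def2-TZVP//B3LYP-D3(BJ)/def2-SVP in the gas phase.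

The energies are one side; the geometry of the saddle point is the other. How far apart are the atoms of the two breaking bonds in the relatives? The card has a median C4-C1 length of 1.87 Å at the transition states of the class and a 90th-percentile C4-C1 length of 2.57 Å. For the second breaking bond it has a median N9-C7 length of 2.20 Å.

And for our case? For the carbon-carbon bond, the class card's estimate of 1.85 Å for C4-C1 at the transition state, made without this reaction, came out 0.73 Å too short. For the nitrogen-carbon bond, the class card's estimate of 2.26 Å for N9-C7 at the transition state, made without this reaction, came out 0.63 Å too long. The optimised saddle point of this reaction has 2.58 Å for C4-C1 and 1.63 Å for N9-C7 at the transition state.

Which of the two bonds has gone further there, and where on the path does the saddle point lie? To speak of progress we need a measure: the bond orders are of Wiberg's kind, in the IAO basis, at B3LYP-D3(BJ)/def2-SVP. On that measure, at the transition state, N9-C7 is less advanced than C4-C1. As for the place on the path, this is a late transition state.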